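I start with what the forecaster could see. It had the drawn structures, the bonds that change, the level and the medium. It had no number of the calculation, no energy and no length. I begin where it began, with the reaction as drawn: `CO[C@H]1[C@H]([N+](=O)[O-])[C@:1]2(C)[N:2]=[CH:3][C@H:7]1[N:6]=[N:5]2>>CO[C@H]1[C@H]([N+](=O)[O-])[C:1](C)=[N:2][CH:3]=[CH:7]1.[N:6]#[N:5]`.

As drawn, from left to right, this step is a retro-Diels-Alder loss of dinitrogen from the bridged adduct of an azine and an alkene or allene.

I read the reactant now. One ring holds C1, N2, C3 and C7, plus two more carbons, one with a nitro group and one with a methoxy group. That ring has six atoms. C1 carries a methyl group and stands next to the carbon with the nitro group. C7 carries one hydrogen and stands next to the carbon with the methoxy group. N2 is double-bonded to C3. Across the ring, C1 and C7 are bridged by N5 and N6, which share a double bond. Two bonds break: C1-N5 and N6-C7. The nitrogen pair leaves as dinitrogen, `N#N`. The remaining ring is `CO[C@@H]1[CH:7]=[CH:3][N:2]=[C:1](C)[C@H]1[N+](=O)[O-]`, with C1 double-bonded to N2 and C3 double-bonded to C7. N2-C3 drops to a single bond. I commit to that reading.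

Now the forecaster's reasoning. The forecaster reasoned that the release of dinitrogen and of a conjugated ring would give an enormous driving force. It expected an early transition state, reached well before the fragments would separate. The two breaking bonds should be stretched only moderately. C1-N5 should be the longer of the two, with N6-C7 a little shorter. The forecaster reasoned that the methyl group and the neighbouring imine nitrogen would help C1 as its bond to N5 gave way. It thought C7 would develop its new double bond to C3 less readily. The forecaster reasoned that the nitro group next to C1 would pull density away and raise the barrier a little. It guessed one figure for the barrier and one length for each breaking bond.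

Now I turn to the calculation. Here the level is ωB97M-V/def2-TZVP//B3LYP-D3(BJ)/def2-SVP in the gas phase, energies are told in free energy (harmonic, 1 M) and a barrier is measured from the minimum at the reactant end of the path, save where something else is named. The whole step comes to a reaction energy of -43.5 kcal/mol at ωB97M-V/def2-TZVP//B3LYP-D3(BJ)/def2-SVP in the gas phase, in free energy (harmonic, 1 M), between the minima at the two ends of the path.

Does a solvent move the climb? At B3LYP-D3(BJ)/def2-SVP, in electronic energy, the SMD (solvation model based on density) continuum model of acetonitrile in place of the gas phase raises the barrier, counted from the reactant at its lowest located minimum, by 2.1 kcal/mol. At B3LYP-D3(BJ)/def2-SVP, in electronic energy, the SMD (solvation model based on density) continuum model of toluene in place of the gas phase moves the barrier, counted from the reactant at its lowest located minimum, by 1.0 kcal/mol: the two values count as about the same.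

How high is the climb itself? The barrier in free energy (harmonic, 1 M) above the minimum at the reactant end of the path in the gas phase, always with the saddle point and the minima on both sides as optimised at B3LYP-D3(BJ)/def2-SVP, comes to 3.3 kcal/mol at B3LYP-D3(BJ)/def2-SVP, 3.0 kcal/mol at B3LYP/6-31G(d), 5.7 kcal/mol at M06-2X/6-311+G(d,p), 7.9 kcal/mol at ωB97X-D/def2-SVP and 6.9 kcal/mol at ωB97M-V/def2-TZVP. The blind forecast of 22.0 kcal/mol for the barrier in free energy (harmonic, 1 M) above the minimum at the reactant end of the path at ωB97M-V/def2-TZVP//B3LYP-D3(BJ)/def2-SVP in the gas phase came out 15.1 kcal/mol too high.

Now the geometry, one bond at a time. The path opens with C1-N5 at 1.53 Å at the reactant end of the path and reaches C1-N5 at 1.82 Å at the transition state. The forecast of 2.10 Å for C1-N5 came out 0.28 Å too long.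

I take the other breaking bond. The path opens with N6-C7 at 1.52 Å at the reactant end of the path and reaches N6-C7 at 1.80 Å at the transition state. The forecast of 1.95 Å for N6-C7 came out 0.15 Å too long, which counts as a hit.

Lengths alone leave me short of the electronic side. By bond order is meant the Wiberg bond order in the IAO basis, by charge the IAO charge, at B3LYP-D3(BJ)/def2-SVP. The two breaking bonds show a bond order of 0.56 for C1-N5 at the transition state and a bond order of 0.61 for N6-C7. Around the ring the calculation shows a bond order of 1.25 for C1-N2, a bond order of 1.21 for C7-C3 and a bond order of 1.61 for C3-N2. The nitrogen pair shows a bond order of 2.32 for N5-N6.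

What is the shape of the path? The path runs in one stage. Along the path C1-N5 and N6-C7 change together.

How far has each bond come? C1-N5 has made 37% of its change in bond order at the transition state, and N6-C7 has made 35% of its change in bond order. On average the two breaking bonds stand at 36% of their change in bond order. The blind forecast that the transition state would be early holds: this is an early transition state.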